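`[CH2:9]=[NH+:3][CH2-:7].N#Cc1cccc([C:5]#[CH:8])c1`

Start with what is on the page. The alkyne end C8 carries one hydrogen and nothing else, while its neighbour C5 carries a benzene ring, and that ring has a cyano group meta to the alkyne. On the other partner, C9 and C7 are both plain methylene ends with two hydrogens each, and N3 stands between them with one hydrogen of its own. As drawn, N3 has the formal plus charge and a double bond to C9, and C7 has the formal minus charge and a single bond to N3. No bond of the cyano group changes in the drawing.

Here is the step: `[CH2:9]=[NH+:3][CH2-:7].N#Cc1cccc([C:5]#[CH:8])c1>>N#Cc1cccc([C:5]2=[CH:8][CH2:9][NH:3][CH2:7]2)c1`. As drawn, from left to right, this step is a 1,3-dipolar cycloaddition of an azomethine ylide to an alkyne.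

Read the two sides against each other. C9-C8 forms, joining a methylene end to the carbon with the hydrogen. C7-C5 forms, joining the other methylene end to the carbon with the benzene ring. The product holds a five-membered ring with one nitrogen in it. Three of its atoms, C9, N3 and C7, come from the ylide, and two, C8 and C5, come from the alkyne. C9-N3 drops to a single bond. C8-C5 is a triple bond on the left and a double bond on the right, so the new ring keeps one double bond, between those two carbons. The formal charges are gone on the right, and N3 keeps its hydrogen.

Now for the numbers. The level is B3LYP-D3(BJ)/def2-SVP in the gas phase and the energies are given in electronic energy, unless something else is named; a barrier is counted from the complex of the two partners. The bond orders are of Wiberg's kind, in the IAO basis and the charges are IAO charges.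

Look at the two pairs of carbons that have to join, C9 with C8 and C7 with C5. 1% into the stretch of the path in which the bonds change, the electronic energy at B3LYP-D3(BJ)/def2-SVP in the gas phase stands at 0.9 kcal/mol above the complex of the two partners; C9-C8 is 2.70 Å long (bond order 0.11), C7-C5 is 2.83 Å long (0.07).

Where does the transition state lie? The transition state comes at 18% of the stretch of the path in which the bonds change.

How high is the climb to it? The climb comes out as a 1.7 kcal/mol barrier in electronic energy above the complex of the two partners at B3LYP-D3(BJ)/def2-SVP in the gas phase, and beside it stands a 3.0 kcal/mol barrier in electronic energy above the complex of the two partners at ωB97M-V/def2-TZVP//B3LYP-D3(BJ)/def2-SVP in the gas phase.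

Judged by the bond orders, how far on is the transition state? The two forming bonds have made 15% of their change in bond order at the transition state, on average: by that measure (under 40% early, over 60% late) it is early; where it lies on the way, in per cent of the stretch, is another measure. The path runs in one stage.

Now look again at C9 and C8, and at C7 and C5. 73% into the stretch of the path in which the bonds change, the electronic energy at B3LYP-D3(BJ)/def2-SVP in the gas phase stands at 38.5 kcal/mol below the complex of the two partners; C9-C8 is 1.67 Å long (bond order 0.91), C7-C5 is 2.01 Å long (0.71). At 73% of that stretch the path is not yet at its end: the energy there lies 40.9 kcal/mol above the minimum at the product end of the path. The calculation gives a -79.4 kcal/mol reaction energy in electronic energy between the minima at the two ends of the path at B3LYP-D3(BJ)/def2-SVP in the gas phase.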